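At the reactant end of the path two separate molecules lie side by side in a complex, and every bond is still as drawn. One is the nitrile oxide `C1CC1[C:4]#[N+:7][O-:5]`, in which a cyclopropyl ring is attached to C4, C4 is triply bonded to the positively charged N7, and N7 carries the negatively charged O5. The other is the unsaturated aldehyde `C/[CH:3]=[CH:9]/C=O`, whose double bond joins C3, the carbon with the methyl group, to C9, the carbon with the formyl group. The product is `C[C@@H:3]1[O:5][N:7]=[C:4](C2CC2)[C@H:9]1C=O`, a ring of five members made up of C3, O5, N7, C4 and C9.

Reading reactants against product gives the list of changes. C4-C9 forms and O5-C3 forms; these are the two new bonds. C9-C3 drops to a single bond. The triple bond between C4 and N7 is drawn as a double bond in the product. At the saddle point the reacting atoms form a ring of five atoms, and the carbonyl of the formyl group is s-trans to the reacting double bond C9-C3.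

The drawn structures leave several things open. Does the path run through one stage or through several? Where on it does the transition state lie? How far have the two new bonds come at that place, and has one of them come further than the other? How high is the barrier?

Two conventions are needed for what comes next. For the bonds, by bond order is meant the Wiberg bond order in the IAO basis. For the energies, energies are given in electronic energy at B3LYP-D3(BJ)/def2-SVP in the gas phase, unless something else is named, and a barrier is counted from the complex of the two partners.

On the question of stages, the path has a single stage. The place to look at now is the start of the stretch, with attention on the two gaps that have to close, the one from the nitrile oxide carbon to the formyl-bearing carbon and the one from the oxygen to the methyl-bearing carbon. In the calculation, 4% into the stretch of the path in which the bonds change, the electronic energy at B3LYP-D3(BJ)/def2-SVP in the gas phase stands at 7.8 kcal/mol above the complex of the two partners; C4-C9 is 2.60 Å long (bond order 0.05), O5-C3 is 2.51 Å long (0.07).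

The next thing to look at is the top of the profile, and again the same two contacts. As for its place, the transition state lies at 38% of the stretch of the path in which the bonds change. At that place, 38% into the stretch of the path in which the bonds change, the electronic energy at B3LYP-D3(BJ)/def2-SVP in the gas phase stands at 14.4 kcal/mol above the complex of the two partners; C4-C9 is 2.22 Å long (bond order 0.26), O5-C3 is 2.19 Å long (0.27). Which of the two contacts has come further there? The computed bond orders say that at the transition state, O5-C3 and C4-C9 are about equally far along. How does this saddle point stand between the two ends of the reaction? The verdict of the calculation is that judged by how far the bond changes have come, the transition state is early.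

There remains the height of the climb. The path's own profile yields a barrier of 14.4 kcal/mol in electronic energy above the complex of the two partners at B3LYP-D3(BJ)/def2-SVP in the gas phase. A single-point energy on the same geometries returns a barrier of 16.0 kcal/mol in electronic energy above the complex of the two partners at ωB97M-V/def2-TZVP//B3LYP-D3(BJ)/def2-SVP in the gas phase.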